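`O=[C:8]1[CH:9]=[C:5](c2ncco2)[C@@H:7]1Cl`

Chlorine sits on C7, the ring carbon bonded to the carbonyl carbon C8, and an oxazole ring sits on C5, the other neighbour of C7 in the four-membered ring. C9, the remaining ring atom, carries hydrogen. The step as drawn is `O=[C:8]1[CH:9]=[C:5](c2ncco2)[C@@H:7]1Cl>>O=[C:8]=[CH:9]/[C:5](c1ncco1)=[CH:7]/Cl`. C8-C7 breaks, C5-C7 rises to a double bond, C9-C5 drops to a single bond and C8-C9 rises to a double bond, so the ring opens and C8 ends as the central carbon of a ketene.

As drawn, from left to right, this step is an electrocyclic ring opening of a cyclobutenone to a vinylketene.

From the structures, the chlorine on C7 would be expected to rotate outward as the ring opens. The forecaster reasoned that its lone pair would interact favourably with the developing pi system at the breaking bond. That outward rotation should place the barrier below that of the unsubstituted ring. The forecaster thought that inductive withdrawal by the chlorine would weaken C8-C7 as well. The oxazole ring on C5 was thought to delocalize the transition state somewhat. For the end of the path, the forecaster reasoned that opening the four-membered ring would be offset by the loss of a ketone in favour of a less stable ketene. Conjugation across the ketene, the diene and the oxazole should tip the balance toward the product. The step should therefore be exothermic on the electronic surface.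

The first question is the height of the climb. Barriers are counted from the reactant at its lowest located minimum; unless something else is named they are given in electronic energy, in the gas phase, at ωB97M-V/def2-TZVP//B3LYP-D3(BJ)/def2-SVP. The ring opening faces a 26.0 kcal/mol barrier in electronic energy above the reactant at its lowest located minimum at ωB97M-V/def2-TZVP//B3LYP-D3(BJ)/def2-SVP in the gas phase. On the height of this saddle point, the blind forecast of 26.0 kcal/mol for the barrier in electronic energy above the reactant at its lowest located minimum at ωB97M-V/def2-TZVP//B3LYP-D3(BJ)/def2-SVP in the gas phase came out exactly right, which counts as a hit.

With zero-point energy included, the step shows a 24.3 kcal/mol barrier in electronic energy with zero-point energy above the reactant at its lowest located minimum at ωB97M-V/def2-TZVP//B3LYP-D3(BJ)/def2-SVP in the gas phase. In enthalpy, the climb amounts to a 24.3 kcal/mol barrier in enthalpy above the reactant at its lowest located minimum at ωB97M-V/def2-TZVP//B3LYP-D3(BJ)/def2-SVP in the gas phase. Free energy comes next, and the calculation yields a 24.4 kcal/mol barrier in free energy (harmonic, 1 atm) above the reactant at its lowest located minimum at ωB97M-V/def2-TZVP//B3LYP-D3(BJ)/def2-SVP in the gas phase. Treating the low modes after Grimme gives a 24.3 kcal/mol barrier in free energy (low modes after Grimme, 1 atm) above the reactant at its lowest located minimum at ωB97M-V/def2-TZVP//B3LYP-D3(BJ)/def2-SVP in the gas phase.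

A standard state is the reference pressure or concentration to which a free energy refers, and for a dissolved species it is a fixed molar concentration. On the molar standard state, the harmonic treatment yields a 24.4 kcal/mol barrier in free energy (harmonic, 1 M) above the reactant at its lowest located minimum at ωB97M-V/def2-TZVP//B3LYP-D3(BJ)/def2-SVP in the gas phase. The low modes after Grimme on that same standard state give a 24.3 kcal/mol barrier in free energy (low modes after Grimme, 1 M) above the reactant at its lowest located minimum at ωB97M-V/def2-TZVP//B3LYP-D3(BJ)/def2-SVP in the gas phase.

The path ends with a reaction energy in electronic energy between the minima at the two ends of the path at ωB97M-V/def2-TZVP//B3LYP-D3(BJ)/def2-SVP in the gas phase that comes to 1.1 kcal/mol. The geometry level gives a reaction energy in electronic energy between the minima at the two ends of the path at B3LYP-D3(BJ)/def2-SVP in the gas phase that comes to -1.4 kcal/mol. The separated molecules show a reaction energy in electronic energy between the separate, relaxed molecules of the two sides at ωB97M-V/def2-TZVP//B3LYP-D3(BJ)/def2-SVP in the gas phase that comes to 1.3 kcal/mol. The blind forecast of -4.0 kcal/mol for the reaction energy in electronic energy between the separate, relaxed molecules of the two sides at ωB97M-V/def2-TZVP//B3LYP-D3(BJ)/def2-SVP in the gas phase came out 5.3 kcal/mol too low.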